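Notes to self on what "the barrier" means for this cycloaddition. Start from the drawings. The diene `N#C[C:2]1=[CH:3]CC[CH:8]=[CH:1]1` is a six-membered ring whose conjugated carbons run C3, C2, C1, C8, and the cyano group sits on C2. The partner `C=C[CH:9]=[O:6]` offers its carbonyl group, C9 and O6, with a vinyl group attached to C9. C8-C9 forms and C3-O6 forms. C8-C1 and C2-C3 each drop to a single bond, C1-C2 rises to a double bond, and C9-O6 drops to a single bond. The product is `C=C[C@@H:9]1[O:6][C@H:3]2CC[C@@H:8]1[CH:1]=[C:2]2C#N`, with the oxygen as a bridge and the vinyl group still on C9. At the endo transition state the reacting atoms make a ring of six.

The forecaster reasoned that the cyano group would drain the diene and make it a poor donor. It reasoned that an aldehyde carbonyl should be a poor acceptor, and that the conjugation with the vinyl group would be given up once C9 becomes tetrahedral. A demanding climb was therefore expected. For the reaction energy the forecaster argued that trading a carbonyl double bond for two single bonds should release energy. It thought that the bicyclic frame and the sacrificed conjugation would eat into that release.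

Convention before any number: barriers are counted from the separated molecules; unless something else is named they are given in electronic energy, in the gas phase, at ωB97M-V/def2-TZVP//B3LYP-D3(BJ)/def2-SVP. The saddle point then stands at a 24.3 kcal/mol barrier in electronic energy above the separated molecules at ωB97M-V/def2-TZVP//B3LYP-D3(BJ)/def2-SVP in the gas phase. On the climb, the blind forecast of 29.0 kcal/mol for the barrier in electronic energy above the separated molecules at ωB97M-V/def2-TZVP//B3LYP-D3(BJ)/def2-SVP in the gas phase was 4.7 kcal/mol too high. The two sides of the equation are separated by a reaction energy of -18.5 kcal/mol in electronic energy between the separate, relaxed molecules of the two sides at ωB97M-V/def2-TZVP//B3LYP-D3(BJ)/def2-SVP in the gas phase. The blind forecast of -13.0 kcal/mol for the reaction energy in electronic energy between the separate, relaxed molecules of the two sides at ωB97M-V/def2-TZVP//B3LYP-D3(BJ)/def2-SVP in the gas phase was 5.5 kcal/mol too high.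

Now the kinds of energy, one at a time. With vibrations included, going from electronic energy to electronic energy with zero-point energy at B3LYP-D3(BJ)/def2-SVP in the gas phase raises the barrier, counted from the separated molecules, by 1.7 kcal/mol. The enthalpy of activation is the enthalpy difference between saddle point and starting point, meaning electronic energy plus zero-point and thermal terms. For this step, going from electronic energy to enthalpy at B3LYP-D3(BJ)/def2-SVP in the gas phase moves the barrier, counted from the separated molecules, by 1.0 kcal/mol, which counts as about the same. Next comes the free energy: going from electronic energy to free energy (harmonic, 1 atm) at B3LYP-D3(BJ)/def2-SVP in the gas phase raises the barrier, counted from the separated molecules, by 14.4 kcal/mol. Changing the standard state leads to a 36.7 kcal/mol barrier in free energy (harmonic, 1 M) above the separated molecules at ωB97M-V/def2-TZVP//B3LYP-D3(BJ)/def2-SVP in the gas phase. Treating the low modes after Grimme as well yields a 37.4 kcal/mol barrier in free energy (low modes after Grimme, 1 M) above the separated molecules at ωB97M-V/def2-TZVP//B3LYP-D3(BJ)/def2-SVP in the gas phase.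

Last, the starting point of the count. Taking the complex as zero, I get a 29.8 kcal/mol barrier in electronic energy above the complex of the two partners at ωB97M-V/def2-TZVP//B3LYP-D3(BJ)/def2-SVP in the gas phase.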